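One bond has to be made and none has to be broken in `CC1(c2ccccc2)C[C:4](=[O+:6][O-:3])C1>>CC1(c2ccccc2)C[C:4]2(C1)[O:6][O:3]2`: C4-O3 closes. C4-O6 drops to a single bond. The step drawn here, read from left to right, is a closure of a carbonyl oxide to a dioxirane.

Read the two sides atom by atom. The reactant holds a four-membered carbon ring, and one of its ring carbons bears a methyl group and a phenyl group. Both groups stand unchanged on the right-hand side. C4 is another carbon of that ring. On the left it carries O6 through a double bond, O6 carries O3 through a single bond, and O6 bears the formal positive charge while O3 bears the formal negative one. On the right the formal charges are gone: C4 is bonded to both oxygen atoms, and the oxygen-oxygen bond is still there. The product holds a three-membered ring of one carbon and two oxygen atoms, and that carbon is shared with the four-membered ring.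

How the energy runs from the left side to the right side is what the calculation has to tell. The level is B3LYP-D3(BJ)/def2-SVP in the gas phase, the energies are given in electronic energy and a barrier is counted from the minimum at the reactant end of the path, unless something else is named. The bond orders are of Wiberg's kind, in the IAO basis. The bond to watch along the path is C4-O3, the one that closes. 4% into the stretch of the path in which the bonds change, the electronic energy at B3LYP-D3(BJ)/def2-SVP in the gas phase stands at 19.4 kcal/mol above the minimum at the reactant end of the path; C4-O3 is 1.98 Å long (bond order 0.36).

Where does the transition state lie? 7% of the stretch of the path in which the bonds change lies before the transition state.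

How high does it stand? The calculation gives a 19.4 kcal/mol barrier in electronic energy above the minimum at the reactant end of the path at B3LYP-D3(BJ)/def2-SVP in the gas phase. Beside that figure stands a 16.8 kcal/mol barrier in electronic energy above the minimum at the reactant end of the path at ωB97M-V/def2-TZVP//B3LYP-D3(BJ)/def2-SVP in the gas phase.

How far has the bond change come at the transition state? Judged by how far the bond change has come at the transition state, 12% (under 40% early, over 60% late), the transition state is early; the per cent of the stretch says where it lies on the way, which is another measure. Along the path the bonds change in one stage.

At what point of the stretch does C4-O3 pass the midpoint of its change? C4-O3 reaches half of its change at 40% of the stretch of the path in which the bonds change.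

Again the bond to look at is C4-O3. 96% into the stretch of the path in which the bonds change, the electronic energy at B3LYP-D3(BJ)/def2-SVP in the gas phase stands at 8.8 kcal/mol below the minimum at the reactant end of the path; C4-O3 is 1.46 Å long (bond order 0.90). At 96% of that stretch the path is not yet at its end: the energy there lies 13.1 kcal/mol above the minimum at the product end of the path. The step as drawn has a reaction energy that comes to -21.9 kcal/mol in electronic energy between the minima at the two ends of the path at B3LYP-D3(BJ)/def2-SVP in the gas phase.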